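The forecaster thought of the six-membered ring before anything else. Here is the step as drawn: `CC(C)(C)O[C:9]1=[CH:1][CH2:2][N:3]=[N:4][C@@H:5]1C>>CC(C)(C)O/[C:9](=[CH:5]/C)[CH:1]=[CH2:2].[N:4]#[N:3]`. As drawn, from left to right, this step is a retro-Diels-Alder loss of dinitrogen from a 3,6-dihydropyridazine to a diene.

Read the ring with me. N3 and N4 share a double bond, C9 and C1 share the other ring double bond, and C9 carries the tert-butoxy group. C2 is a bare methylene bound to N3, while C5 carries a methyl group and is bound to N4. What must change? C5-N4 and C2-N3 break, and N3 and N4 leave as dinitrogen. C5-C9 and C1-C2 rise to double bonds, and C9-C1 drops to a single bond.

Now put yourself in the forecaster's place. Where would you put the transition state? The forecaster reasoned that forming the nitrogen-nitrogen triple bond and gaining conjugation would release a great deal of energy. The transition state should then come early.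

Which bond should stretch further? The forecaster pictured both carbon-nitrogen bonds stretching in one move. It argued that the oxygen lone pair at C9 would push density toward the new double bond to C5. The methyl group on C5 was thought to ease the loosening of C5-N4 as well. C2 should get less help as a bare methylene. The forecaster concluded that C5-N4 would be the longer bond at the transition state and that C2-N3 would be the shorter one.

And the barrier? The forecaster judged that losing dinitrogen from a ring of this kind would be relatively easy, and that the alkoxy group and the methyl group would lower the cost further. It guessed one value for that barrier and one length for each of the two bonds.

Now open the calculation. What follows is electronic energy at PBE0-D3(BJ)/def2-TZVP on geometries from B3LYP-D3(BJ)/def2-SVP in the gas phase wherever nothing else is named, with each barrier counted from the minimum at the reactant end of the path.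

How high is the climb? The calculation gives a barrier in electronic energy above the minimum at the reactant end of the path at PBE0-D3(BJ)/def2-TZVP//B3LYP-D3(BJ)/def2-SVP in the gas phase that comes to 13.8 kcal/mol. The blind forecast of 27.0 kcal/mol for the barrier in electronic energy above the minimum at the reactant end of the path at PBE0-D3(BJ)/def2-TZVP//B3LYP-D3(BJ)/def2-SVP in the gas phase lies 13.2 kcal/mol over the calculated value. The step as a whole comes with a reaction energy of -27.0 kcal/mol in electronic energy between the minima at the two ends of the path at PBE0-D3(BJ)/def2-TZVP//B3LYP-D3(BJ)/def2-SVP in the gas phase.

What happens at the bonds that break? Look at the bond to the methyl-bearing carbon: the optimised structures have a C5-N4 distance of 1.52 Å at the reactant end of the path and a C5-N4 distance of 1.87 Å at the transition state. The forecast of 2.25 Å for C5-N4 is 0.38 Å longer than the calculated value. Turn to the bond at the methylene end, where you find a C2-N3 distance of 1.50 Å at the reactant end of the path and a C2-N3 distance of 1.84 Å at the transition state. The forecast of 2.05 Å for C2-N3 is 0.21 Å longer than the calculated value.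

You need one definition for the next part: the charges are IAO charges and the bond orders are of Wiberg's kind, in the IAO basis, at B3LYP-D3(BJ)/def2-SVP. Take the charges atom by atom. You find -0.06 e on C5 at the reactant end of the path beside -0.09 e on C5 at the transition state. The methylene carbon has -0.19 e on C2 at the reactant end of the path beside -0.21 e on C2 at the transition state. The nitrogens come next, with -0.10 e on N3 at the reactant end of the path beside -0.07 e on N3 at the transition state. Their partner has -0.10 e on N4 at the reactant end of the path beside -0.08 e on N4 at the transition state.

What do the bonds look like at the saddle point? The two bonds to nitrogen show C5-N4 with a bond order of 0.55 and C2-N3 with a bond order of 0.58. The carbon chain shows C5-C9 with a bond order of 1.22, C1-C2 with a bond order of 1.29 and C9-C1 with a bond order of 1.51. Between the nitrogens you see N3-N4 with a bond order of 2.37.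

How far along is each bond? C5-N4 has covered 41% of the way to its product bond order, and C2-N3 has covered 40% of the way to its product bond order. At the transition state, C5-N4 and C2-N3 are about equally far along, and the calculation puts a synchronicity of 0.99 at the transition state on record. Along the path C5-N4 and C2-N3 change together, and the path runs in one stage. On average the two breaking bonds stand at 40% of their change in bond order at the transition state. The blind forecast that the transition state would be early does not hold: the transition state is central. With the geometries unchanged, a better level, ωB97M-V/def2-TZVP, gives this step a reaction energy of -35.6 kcal/mol.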